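How high is the barrier for `O[N:2]([N:5]=[O:6])[CH3:4]>>O/[N:2]=[N:5]/[O:6][CH3:4]`, and what does its transition state look like?

The forecaster reasoned that this was a shift of a methyl group across a chain of three atoms. Let us read the drawings with the same patience. In the reactant, C4 is bonded to N2, which also carries the hydroxyl group and is joined through N5 to O6. In the product, C4 is bonded to O6, and the hydroxyl group is still on N2. So C4-N2 breaks and C4-O6 forms, while N2-N5 rises to a double bond and N5-O6 drops to a single bond. At the transition state the reacting atoms form a ring of four atoms: C4, N2, N5 and O6.

The forecaster judged such a migration to be geometrically awkward and poor in orbitals. It reasoned that the methyl carbon would have to be roughly planar and reach toward both N2 and O6. It thought that the single migrating orbital on that carbon could not bind both partners well. The forecaster expected small help from the hydroxyl group on N2, in the mistaken belief that this group was not conjugated into the migrating framework, when in fact its oxygen lone pair can conjugate with the developing N2-N5 double bond. It reasoned that the lone pairs on the nitrogens would give some stabilization by allowing a degree of ionic character at the methyl carbon. From these points the forecaster inferred a single figure for the barrier.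

Then came the geometry. The forecaster pictured the methyl carbon nearly equidistant from N2 and O6, with both distances stretched. It reasoned that oxygen was slightly smaller than nitrogen and that the product was the more stable end, so the forming bond should be a little shorter than the breaking one, but its inference from stability was mistaken: by the Hammond postulate, a more stable product points to an earlier transition state with a longer forming bond. The forecaster argued that the bond orders of N2-N5 and N5-O6 would lie between their reactant and product values. The forecaster concluded that the transition state would be central.

Now to the calculation, starting with the height of the climb. Its convention comes first: barriers are counted from the minimum at the reactant end of the path; unless something else is named they are given in electronic energy, in the gas phase, at M06-2X/def2-TZVP//B3LYP-D3(BJ)/def2-SVP. Keeping the structures of the saddle point and of the minima on both sides as B3LYP-D3(BJ)/def2-SVP gave them, the barrier in electronic energy above the minimum at the reactant end of the path in the gas phase is 53.2 kcal/mol at B3LYP-D3(BJ)/def2-SVP, 55.0 kcal/mol at ωB97M-V/def2-TZVP and 58.6 kcal/mol at M06-2X/def2-TZVP. The blind forecast of 47.0 kcal/mol for the barrier in electronic energy above the minimum at the reactant end of the path at M06-2X/def2-TZVP//B3LYP-D3(BJ)/def2-SVP in the gas phase lies 11.6 kcal/mol under the calculated value. The reaction itself comes with a -6.0 kcal/mol reaction energy in electronic energy between the minima at the two ends of the path at M06-2X/def2-TZVP//B3LYP-D3(BJ)/def2-SVP in the gas phase.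

Next we turn to the two bonds that carry the methyl group. Take C4-N2, the bond that breaks. The optimised structures have C4-N2 at 1.44 Å at the reactant end of the path and C4-N2 at 2.14 Å at the transition state. The forecast of 2.05 Å for C4-N2 is 0.09 Å shorter than the calculated value and counts as a hit. Now take C4-O6, the new bond. Here the path offers C4-O6 at 1.43 Å at the product end of the path and C4-O6 at 2.15 Å at the transition state. The forecast of 1.98 Å for C4-O6 is 0.17 Å shorter than the calculated value.

To go beyond lengths, we need one more convention: bond orders are Wiberg bond orders in the IAO basis and charges are IAO charges, at B3LYP-D3(BJ)/def2-SVP. Look at the two atoms that exchange the methyl group. The path shows a charge of 0.16 e on N2 at the reactant end of the path alongside a charge of 0.04 e on N2 at the transition state. For the other atom it shows a charge of -0.38 e on O6 at the reactant end of the path alongside a charge of -0.34 e on O6 at the transition state.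

The transition state carries C4-O6 with a bond order of 0.42 and C4-N2 with a bond order of 0.39. Its other two changing bonds are N2-N5 with a bond order of 1.62 and N5-O6 with a bond order of 1.34. C4-O6 has made 44% of its change in bond order, and C4-N2 has made 61% of its change in bond order. At the transition state, C4-O6 is less advanced than C4-N2. On average the two forming and breaking bonds stand at 52% of their change in bond order at the transition state. Along the path the bonds change in one stage. As to the look of the transition state, the blind forecast that the transition state would be central holds: the transition state is central.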